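On seeing the structures, the forecaster thought of the fused skeleton. The reaction as drawn is `C[CH:9]1[CH2:5][CH2:2][C:7]2(N)[NH:8][C:4]21C>>C[CH:9]=[CH2:5].[H]/[N:8]=[C:4](/C)[C:7](N)=[CH2:2]`. On the left stands a five-membered carbon ring made of C9, C5, C2, C7 and C4. A three-membered ring of C7, N8 and C4 is fused onto it, so C7 and C4 belong to both rings. C9 and C4 each carry a methyl group, and C7 carries an amino group. On the right stand two molecules: propene, built around C9 and C5, and an open chain holding C2, C7, C4 and N8. To get from one side to the other, three bonds break: C2-C5, C4-C9 and C7-N8. C9-C5, C4-N8 and C7-C2 each rise to a double bond.

The forecaster reasoned that all of this would happen in one act, with three strong bonds weakening at once. It argued that this would make the climb hard, and that the fused three-membered ring and the amino group should ease it. The forecaster judged that C7-N8 would go furthest of the three. It reasoned that the lone pair of the amino group on C7 should help there, with positive character gathering on C7 and negative character on N8. The forecaster reasoned that C2-C5 would trail as a link between two plain methylene carbons that would get no electronic help. The forecaster concluded that the transition state should sit in the middle of the path, with the leading bond partly broken and the trailing one clearly stretched.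

Now the calculation, one bond at a time. The link between the two methylene carbons starts from C2-C5 at 1.54 Å at the reactant end of the path and stands at C2-C5 at 2.02 Å at the transition state. The forecast of 2.25 Å for C2-C5 was 0.23 Å too long. The breaking carbon-nitrogen bond begins with C7-N8 at 1.47 Å at the reactant end of the path and reaches C7-N8 at 2.37 Å at the transition state. The forecast of 2.02 Å for C7-N8 was 0.35 Å too short. The third breaking bond shows C4-C9 at 1.53 Å at the reactant end of the path and C4-C9 at 2.12 Å at the transition state. C4-C9 at the transition state, 2.12 Å, is longer than C2-C5, 2.02 Å.

What does the whole change cost in energy? For this, barriers are counted from the minimum at the reactant end of the path; unless something else is named they are given in electronic energy, in the gas phase, at M06-2X/def2-TZVP//B3LYP-D3(BJ)/def2-SVP. For the full step the calculation arrives at a reaction energy in electronic energy between the minima at the two ends of the path at M06-2X/def2-TZVP//B3LYP-D3(BJ)/def2-SVP in the gas phase that comes to 26.5 kcal/mol. The climb comes out as an 86.0 kcal/mol barrier in electronic energy above the minimum at the reactant end of the path at M06-2X/def2-TZVP//B3LYP-D3(BJ)/def2-SVP in the gas phase. The blind forecast of 38.0 kcal/mol for the barrier in electronic energy above the minimum at the reactant end of the path at M06-2X/def2-TZVP//B3LYP-D3(BJ)/def2-SVP in the gas phase was 48.0 kcal/mol too low.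

How far has each bond come at the top? Here the bond orders are of Wiberg's kind, in the IAO basis and the charges are IAO charges, at B3LYP-D3(BJ)/def2-SVP. The three breaking bonds show a C2-C5 bond order of 0.50 at the transition state, a C4-C9 bond order of 0.41 and a C7-N8 bond order of 0.17. The three bonds on their way to double bonds show a C9-C5 bond order of 1.33, a C4-N8 bond order of 1.53 and a C7-C2 bond order of 1.36. For the nitrogen bond of the small ring, C7-N8 stands at 86% of its change in bond order. Over the whole set, the three breaking bonds have made 65% of their change in bond order on average. Along the path C7-N8 changes before C2-C5, and along the path C7-N8 changes before C4-C9. Seen as a whole, the path runs in one stage. The blind forecast that the transition state would be central does not hold: the saddle point is late.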